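Look with me at the groups on and next to the reacting atoms, as this drawing has them: `COC(=O)[C@]1(NC(C)=O)C[C@H:2]2[C:5](=O)[O:6][C@@H:9]1[CH:7]=[CH:8]2>>O=[C:5]=[O:6].COC(=O)[C@]1(NC(C)=O)C[CH:2]=[CH:8][CH:7]=[CH:9]1`. The step drawn here, read from left to right, is a retro-Diels-Alder loss of carbon dioxide from the bicyclic adduct of a 2-pyrone and an alkene. What sits on C9? It bears one hydrogen, the oxygen O6 and the alkene carbon C7, and its fourth neighbour is the ring carbon that carries both the methyl ester group and the acetylamino group. What about C2? It bears one hydrogen, the carbonyl carbon C5 and the alkene carbon C8, and its fourth neighbour is a methylene group, which links it to that same substituted carbon. Now you can trace the skeleton: C2, C8, C7, C9, the substituted carbon and the methylene carbon make a ring of six carbons, and C5 with O6 spans that ring from C2 to C9 as a lactone bridge. Which bonds must go? C2-C5 breaks and C9-O6 breaks. The bridge leaves as carbon dioxide, and O6-C5 rises to a double bond. In the ring, C8-C7 drops to a single bond, while C2-C8 and C7-C9 each rise to a double bond. On the right, C2 and C9 are alkene carbons, each with one hydrogen, and the ring is a cyclohexadiene. A solvent model enters by single points alone, on the geometries optimised in the gas phase; each barrier stands above the reactant at its lowest located minimum; one level serves throughout, B3LYP-D3(BJ)/def2-SVP, and the energies are electronic. The barrier of this step is 29.9 kcal/mol in the gas phase, 29.0 kcal/mol in a conductor-like polarizable continuum model of acetonitrile; that makes a shift of -0.9 kcal/mol. Across the 400 steps counted in this class, eight of ten shifts lie from -2.4 kcal/mol to -0.8 kcal/mol, around a median of -1.8 kcal/mol; this step belongs to those counted and lies within that span. Where a further step of this class comes in, the class's rule gives that step's barrier in the conductor-like model of acetonitrile as the one in the gas phase less 1.8 kcal/mol, the margin being 1.0 kcal/mol (so far does the span reach from its median); the margin speaks of the shift alone and leaves open whether the continuum model is right; the margin of this class is larger than half of its median shift (1.0 kcal/mol against 1.8 kcal/mol): in eight of ten counted steps the barrier shifts the same way, by -2.4 kcal/mol at one end and -0.8 kcal/mol at the other. With this step's own numbers the rule reads 29.9 kcal/mol less 1.8 kcal/mol, or 28.1 kcal/mol; in the conductor-like model of acetonitrile the calculation finds 29.0 kcal/mol; the two lie 0.9 kcal/mol apart, inside the margin; with nothing taken off the gap would be the same, 0.9 kcal/mol. With the geometries unchanged, a better level, ωB97M-V/def2-TZVP, gives this step a gas-phase barrier of 37.8 kcal/mol.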